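Student: When `CC(O)O` meets `[H]/N=N/[H]`, how do the two hydrogens get across, and what does the crossing cost?

Tutor: Let us begin with what the drawings show. The labelled reaction is `C[CH:9](O)[OH:7].[H]/[N:2]=[N:4]/[H]>>C[C:9](O)=[O:7].[NH2:2][NH2:4]`. In `C[CH:9](O)[OH:7]` the carbon C9 carries four things: a methyl group, an unlabelled hydroxyl group, the hydrogen H9, and the oxygen O7, which in turn bears H7. In `[H]/[N:2]=[N:4]/[H]` the nitrogens N2 and N4 are joined by a double bond, and each holds one hydrogen. The products are `C[C:9](=[O:7])O` and `[NH2:2][NH2:4]`. Reading one side against the other, C9-H9 breaks and O7-H7 breaks, while H9-N4 forms and H7-N2 forms. C9-O7 rises to a double bond, and N4-N2 drops to a single bond. The reacting atoms C9, H9, N4, N2, H7 and O7 can be laid out as a ring of six atoms.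

What would one expect from these drawings alone? A forecaster reasoned that the six atoms could close one cyclic arrangement. It thought that no stable intermediate would lie between the two ends, since a carbocation or a protonated form of the nitrogen partner should each be very costly, so the path was expected to run in one stage. The forecaster argued that the two oxygens on C9 should push electron density into the carbon-hydrogen bond and make H9 a good hydride-like migrating atom. It reasoned that the nitrogen partner should be eager to take up hydrogen, so that the step would be strongly downhill. The forecaster thought that this push would keep the transition state from drifting toward the product side, and it expected a central one because hydride-type transfer to a nitrogen double bond should be intrinsically demanding. The forecaster pictured C9-H9 stretching noticeably before H9-N4 would have formed to any extent, so it guessed that C9-H9 would change before H9-N4. For the barrier it reasoned from the activated donor and the downhill push, and it expected a cost that such a cyclic transfer of two hydrogens should allow.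

Now to the calculation, with two conventions stated once. For the energies, the level is B3LYP-D3(BJ)/def2-SVP in the gas phase and the energies are given in electronic energy, unless something else is named; a barrier is counted from the complex of the two partners. For the bonding, the bond orders are of Wiberg's kind, in the IAO basis and the charges are IAO charges.

Follow the path from the reactant end and look at the four bonds to the moving hydrogens at the top of the profile. There, 47% into the stretch of the path in which the bonds change, the electronic energy at B3LYP-D3(BJ)/def2-SVP in the gas phase stands at 29.2 kcal/mol above the complex of the two partners; H9-N4 is 1.41 Å long (bond order 0.37), H7-N2 is 1.27 Å long (0.47), C9-H9 is 1.28 Å long (0.54), O7-H7 is 1.21 Å long (0.43). This top is the saddle point itself: the transition state lies at 47% of the stretch of the path in which the bonds change. On its position, the blind forecast that the transition state would be central holds: judged by how far the bond changes have come, the transition state is central.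

How high is that top? The climb comes out as a barrier in electronic energy above the complex of the two partners at B3LYP-D3(BJ)/def2-SVP in the gas phase that comes to 29.2 kcal/mol. Beside it stands a barrier in electronic energy above the complex of the two partners at ωB97M-V/def2-TZVP//B3LYP-D3(BJ)/def2-SVP in the gas phase that comes to 37.1 kcal/mol. The blind forecast of 22.0 kcal/mol for the barrier in electronic energy above the complex of the two partners at B3LYP-D3(BJ)/def2-SVP in the gas phase came out 7.2 kcal/mol too low.

Next, look beyond the top, at where H9 and H7 have come to rest between their old and new partners. In the optimised path, 77% into the stretch of the path in which the bonds change, the electronic energy at B3LYP-D3(BJ)/def2-SVP in the gas phase stands at 2.9 kcal/mol above the complex of the two partners; H9-N4 is 1.04 Å long (bond order 0.85), H7-N2 is 1.03 Å long (0.81), C9-H9 is 1.79 Å long (0.07), O7-H7 is 1.58 Å long (0.11).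

Do the two new bonds to nitrogen go one after the other? According to the computed bond orders, along the path H7-N2 and H9-N4 change together. As for the course as a whole, the blind forecast that the path would run in one stage holds: along the path the bonds change in one stage. Concerning the sequence at H9, the forecast that C9-H9 would change before H9-N4 along the path stays open: the calculation does not settle it.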